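The trifluoromethoxy member: `CC[N:4]=[N+:5]=[N-:3].FC(F)(F)OC[C:7]#[CH:6]>>CC[n:4]1[n:5][n:3][c:7](COC(F)(F)F)[cH:6]1`. The ethoxycarbonyl member: `CC[N:4]=[N+:5]=[N-:3].CCOC(=O)C[C:7]#[CH:6]>>CCOC(=O)C[c:7]1[n:3][n:5][n:4](CC)[cH:6]1`.

The two reactions shown share their class: either one, taken from left to right as drawn, is a 1,3-dipolar cycloaddition of an azide to an alkyne.

The one change between the two structures is the group on the methylene carbon of the alkyne: trifluoromethoxy in the trifluoromethoxy member, ethoxycarbonyl in the ethoxycarbonyl member. The left-hand side of each reaction holds two molecules: ethyl azide with its chain N4, N5, N3, and a terminal alkyne with its triple bond C6-C7, where C6 carries the hydrogen and C7 carries the methylene carbon. The right-hand side holds one molecule, a triazole with a ring of five atoms. Its ring runs N4, N5, N3, C7, C6, with the ethyl group on N4. In both reactions the new bonds are N4-C6 and N3-C7. No pair of atoms bonded on the left is apart on the right: the triple bond C6-C7 and the double bonds N4-N5 and N5-N3 are gone as drawn, and the same atom pairs are now ring bonds. The changed group touches none of the five atoms. On each side it stands on the methylene carbon, and that carbon stands on C7: the group is one carbon away from an atom whose bonds change, attached through its oxygen in the trifluoromethoxy member and through its carbonyl carbon in the ethoxycarbonyl member.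

Reaction energies are ranked with their signs, the more negative being the lower, and not ranked at 1.0 kcal/mol or less apart; the four numbers rest on the structures optimised in the gas phase; either member's reaction energy is a difference between the separate, relaxed molecules of the two sides: right-hand side less left-hand side; what is compared throughout is the electronic reaction energy at B3LYP-D3(BJ)/def2-SVP.

Taken in the gas phase, the reaction energy is -78.8 kcal/mol in the trifluoromethoxy member's case and -78.4 kcal/mol in the ethoxycarbonyl member's; the two differ by 0.4 kcal/mol: too close to call.

In a conductor-like polarizable continuum model of acetonitrile the trifluoromethoxy member shows a reaction energy of -79.8 kcal/mol, the ethoxycarbonyl member one of -78.0 kcal/mol; the two differ by 1.8 kcal/mol, with the trifluoromethoxy member the lower.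

Run the ethoxycarbonyl member's reaction forwards and the trifluoromethoxy member's backwards, on paper: the energy of that exchange is the ethoxycarbonyl member's reaction energy less the trifluoromethoxy member's.

Putting the conductor-like model of acetonitrile in place of the gas phase shifts the trifluoromethoxy member's reaction energy by -1.0 kcal/mol and the ethoxycarbonyl member's by +0.4 kcal/mol: the difference goes from +0.4 kcal/mol to +1.8 kcal/mol, a change of 1.4 kcal/mol.

Within the class (420 counted pairs from 327 reactions), one reaction energy shifts by 1.2 kcal/mol and a pair's difference by 0.4 kcal/mol (median sizes); in eight pairs out of ten the difference changes by 1.0 kcal/mol at most; 264 pairs can be ranked in the gas phase, and in the conductor-like model of acetonitrile the ranking is unchanged in 215, reversed in 1 and lost, as too close, in 48; the pairs counted for the class include this pair.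

Given a further pair from this class, the difference in the conductor-like model of acetonitrile can be put equal to the one in the gas phase, a rule that is off by 1.0 kcal/mol or less eight times out of ten; in 215 of the 264 ranked pairs the lower member stays the same; for a single reaction energy the median shift is 1.2 kcal/mol: at least twice a difference's 0.4 kcal/mol; what is measured is the change of medium, not the error of the continuum model.

The rule, applied to this pair, misses by 1.4 kcal/mol, outside the 1.0 kcal/mol allowed; the call is too close in the gas phase; in the conductor-like model of acetonitrile the lower reaction energy belongs to the trifluoromethoxy member.

How often such an estimate holds was counted on some computed cases of the class; for further cases it may hold less often.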